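What is the barrier of the step `c1ccc([C:6]#[N+:4][CH2-:5])cc1.C=[C:1]=[CH2:9]>>C=[C:1]1[C:6](c2ccccc2)=[N:4][CH2:5][CH2:9]1` in two kinds of calculation, where does it stand among the steps of its class, and what is to be allowed for on a next step of that class? As drawn, from left to right, this step is a 1,3-dipolar cycloaddition of a nitrile ylide to an alkene. Two bonds have to be made, C6-C1 and C5-C9, and the drawing breaks none. The nitrile ylide `[CH2-:5][N+:4]#[C:6]c1ccccc1` carries a phenyl ring on C6, which is triply bonded to N4, the atom with the formal positive charge. N4 also bears C5, a methylene carbon with the formal negative charge. The partner `C=[C:1]=[CH2:9]` is allene, three carbons in a chain joined by two double bonds: C1 is the central carbon and C9 one methylene end. C1-C9 drops to a single bond. The product `C=[C:1]1[CH2:9][CH2:5][N:4]=[C:6]1c1ccccc1` has a new five-membered ring of C1, C6, N4, C5 and C9, and it bears no formal charges. In that ring C6 holds the phenyl ring and a double bond to N4, and C1 holds an exocyclic double bond to a methylene group.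

The geometries come from B3LYP-D3(BJ)/def2-SVP; the barriers, electronic energies in the gas phase, count from the separated molecules. At B3LYP/def2-SVP this step's barrier is 11.7 kcal/mol, at B3LYP-D3(BJ)/def2-SVP 5.4 kcal/mol: a move by -6.3 kcal/mol. The moves of 250 steps computed alike in its class have the median -7.2 kcal/mol; eight of ten are found in the span from -8.7 kcal/mol to -6.1 kcal/mol: this step lies inside that span. What carries over to a next step computed alike is the barrier at B3LYP/def2-SVP plus the class's median, with an allowance of 1.5 kcal/mol, as an estimate of the barrier at B3LYP-D3(BJ)/def2-SVP: no fewer than eight of ten counted steps lay within the allowance. By themselves this step's two barriers differ by 6.3 kcal/mol; once the median is added the distance is 0.9 kcal/mol (the sum: 4.5 kcal/mol): within the allowance. This step is one of the 250 steps counted.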